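`[H]/N=[C:4](\[C:7](C)=[C:6](C)C)[NH:1]C`

The ring of atoms in which the bonds change is a ring of four at the saddle point, made up of N1, C4, C7 and C6, in the step `[H]/N=[C:4](\[C:7](C)=[C:6](C)C)[NH:1]C>>[H]/N=[C:4]1\[C-:7](C)[C:6](C)(C)[N@H+:1]1C`. A carbon-nitrogen bond forms and a carbon-carbon double bond becomes a single bond: this step and the other members of its class, steps that start from one molecule, taken from a public data set and computed anew, share this pattern of bonds. In the steps of one class the same bonds change and the same ones share an atom; the members have at most 10 non-hydrogen atoms. The reactant is a single neutral open-chain amidine. Its carbon C4 carries three groups: an imine nitrogen with one hydrogen, the amine nitrogen N1, and the alkene carbon C7. N1 bears one hydrogen and one methyl group. C7 bears one methyl group and is doubly bonded to C6, which bears two methyl groups. The new bond is N1-C6, and C7-C6 drops to a single bond. The product as drawn is a ring closed by that new bond, and it carries two opposite formal charges. N1 now has four bonds, to C4, to C6, to its methyl group and to its hydrogen; it carries the positive charge and is drawn as a stereocentre. C6 now carries N1, C7 and its two methyl groups. C7 carries the negative charge. B3LYP-D3(BJ)/def2-SVP, gas phase, for energies, geometries and harmonic frequencies alike; in this class one molecule passes through the saddle point, and both barriers count from the minimum at the reactant end of the path. Zero-point energy is what a molecule's vibrations keep at absolute zero; a barrier takes in its change from starting point to saddle point. This step has an electronic barrier of 55.9 kcal/mol; with zero-point energy it stands at 54.7 kcal/mol: a correction of -1.2 kcal/mol. The class is counted over 77 steps: their median correction is -2.0 kcal/mol, and four in five of them fall between -2.7 kcal/mol and -1.3 kcal/mol; the step told here lies over that range. For a further step of the class: its electronic barrier less 2.0 kcal/mol, margin 0.7 kcal/mol: enough in at least four of five counted steps. Tried on this step: 55.9 kcal/mol with 2.0 kcal/mol taken off comes to 53.9 kcal/mol; the calculation gives 54.7 kcal/mol: 0.8 kcal/mol off, outside the margin.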